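`C/[CH:1]=[N:4]\O.[OH:2][CH2:7][CH3:3]`

The bonds that have to be made and broken lie among C1, N4, H2, O2, C7 and C3 in this step: `C/[CH:1]=[N:4]\O.[OH:2][CH2:7][CH3:3]>>[O:2]=[CH2:7].C[CH:1]([NH:4]O)[CH3:3]`. The steps of its class are taken from two public data sets and computed anew: those in which the same pattern of bonds between the same elements forms, breaks and changes in order. Two bonds form, C3-C1 and H2-N4, and two break, C7-C3 and O2-H2. One reactant, `C/[CH:1]=[N:4]\O`, is the oxime of acetaldehyde. Its carbon C1 carries a methyl group and one hydrogen and is joined by a double bond to N4, and N4 carries a hydroxyl group. Neither that methyl group nor that hydroxyl group has a bond that changes. The other reactant, `[CH3:3][CH2:7][OH:2]`, is ethanol. Its oxygen O2 carries H2 and is joined to the methylene carbon C7, and C7 is joined to the methyl carbon C3, which bears three hydrogens. All four molecules in the step are neutral as drawn.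

The step trades one carbon-carbon bond, C7-C3, for another, C3-C1, and one bond to H2, O2-H2, for another, H2-N4. The carbon C3 goes over to C1 with its three hydrogens, and H2 goes over to N4. C7-O2 rises to a double bond, and C1-N4 drops to a single bond. At the saddle point C1, N4, H2, O2, C7 and C3 form a ring of six atoms. C7 and O2 leave as formaldehyde, `[CH2:7]=[O:2]`. The other product, `C[CH:1]([CH3:3])[NH:4]O`, is the hydroxylamine with an isopropyl group on nitrogen: C1 now bears two methyl groups and one hydrogen, and N4 now bears the former H2 as well as its hydroxyl group.

The geometries come from B3LYP-D3(BJ)/def2-SVP; the barriers, electronic energies in the gas phase, count from the separated molecules. At B3LYP/def2-SVP this step's barrier is 71.4 kcal/mol, at B3LYP-D3(BJ)/def2-SVP 65.2 kcal/mol: a move by -6.2 kcal/mol. That move has a median of -6.7 kcal/mol in its class (130 steps computed alike) and runs from -8.1 kcal/mol to -5.5 kcal/mol in eight of ten: this step lies inside that span. For a next step of this class computed alike: add the class's median to the barrier at B3LYP/def2-SVP and allow for 1.4 kcal/mol: in eight of ten or more of these steps the sum lay that near the barrier at B3LYP-D3(BJ)/def2-SVP. On this step itself 71.4 kcal/mol with the median added gives 64.7 kcal/mol, 0.5 kcal/mol from the 65.2 kcal/mol at B3LYP-D3(BJ)/def2-SVP: within that allowance; taken as it is, the barrier at B3LYP/def2-SVP misses that at B3LYP-D3(BJ)/def2-SVP by 6.2 kcal/mol; this step is one of the 130 steps counted.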